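The step as drawn is `c1c(ccc(S(=O)(Nc2ccccn2)=O)c1)/N=N/c1c[c:3]c(c(C)c1)OC[CH:7]=[CH2:6]>>c1cc(NS(c2ccc(cc2)/N=N/c2cc(c3OC[C@@H:7]([c:3]3c2)[CH2:6])C)(=O)=O)ncc1`.

What sits around the reacting atoms? In the reactant, C3 is a ring carbon with the unpaired electron and no hydrogen. One neighbour of C3 is a ring carbon with a hydrogen; the other is the ring carbon that bears the ether oxygen. From that oxygen a methylene group runs to C7, and C7 is double-bonded to the terminal carbon C6. A methyl group stands on the ring carbon next to the oxygen-bearing one, on the side away from C3. The azo group stands para to the oxygen-bearing carbon.

In kind, the step is a five-membered ring closure by an aryl radical onto an allyl group.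

Which bonds change? C7-C3 forms, and C6-C7 turns into a single bond. In the product the unpaired electron sits on C6, a methylene end. No bond is drawn as breaking.

How far apart are C7 and C3 in the transition state, and how much has the double bond stretched there? The optimised structure shows C7-C3 measuring 2.31 Å at the saddle point, next to C6-C7 at 1.34 Å in the transition state.

What are the reference values for these two bonds? The alkene bond appears as C6-C7 at 1.32 Å at the path's start. The calculation then places the two bonds as C7-C3 at 1.52 Å in the path's last minimum and C6-C7 at 1.48 Å at the path's product end.

How large is the barrier, and where does the step finish? For these energies, values are gas-phase electronic energy, counted from the minimum at the start of the path. OrbMol v2 (a neural network potential) provided both energies and geometries. The closure of the ring has a barrier that comes to 2.7 kcal/mol. The step finishes with a reaction energy that comes to -33.4 kcal/mol from start to end of the path. One initial conformer underlies the barrier. The potential imitates ωB97M-V in def2-TZVPD.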